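Which bonds have to be made and broken to get across this step, `COC(OC)[C:8]([C-:5](S(C)(=O)=O)[N+:6](C)=[CH2:3])=[O:9]>>COC(OC)[C:8]1=[C:5](S(C)(=O)=O)[N:6](C)[CH2:3][O:9]1`?

The step drawn here, read from left to right, is a ring closure of an acyl azomethine ylide to a 4-oxazoline.

C3-O9 is the bond to make, and it is the one new link between atoms that stand apart on the left. No bond breaks outright. N6-C3 drops to a single bond. C8-O9 also drops to a single bond. C5-C8 rises to a double bond.

Now take each side in turn. On the left stands an open-chain molecule with two formal charges. C5 carries the negative charge and has three neighbours: N6, C8 and the sulfur of a methylsulfonyl group. N6 carries the positive charge; it bears a methyl group and is double-bonded to C3. C3 is a methylene end with two hydrogens. C8 is a carbonyl carbon, double-bonded to O9, and its third neighbour is a dimethoxymethyl group.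

On the right stands a neutral molecule built on a five-membered ring of three carbons, one nitrogen and one oxygen. Starting from the oxygen, the ring runs O9, C3, N6, C5, C8, and C8 closes it back to O9. C3 keeps its two hydrogens and now has single bonds to N6 and O9. N6 has three single bonds, to C3, C5 and its methyl group, and bears no formal charge.

The geometries come from B3LYP-D3(BJ)/def2-SVP and stay the same at both levels; each reaction energy is taken between the reactant and the product, each at its lowest located minimum; all energies are electronic energies in the gas phase. From M06-2X/def2-TZVP to ωB97M-V/def2-TZVP this step's reaction energy goes from -9.5 kcal/mol to -10.8 kcal/mol; the shift is -1.3 kcal/mol. Within the class, over 55 counted steps, the shift has its median at -1.2 kcal/mol; -1.5 kcal/mol to -0.7 kcal/mol holds eight of ten; this step is among those counted and lies inside that span. With a further step of this class in hand, the class's rule gives that step's reaction energy at ωB97M-V/def2-TZVP as the one at M06-2X/def2-TZVP less 1.2 kcal/mol, usually to within 0.5 kcal/mol, as far as that span reaches from the median; the margin is on the shift between the two levels alone, not on how accurate either level is. On this step: -9.5 kcal/mol less 1.2 kcal/mol gives -10.7 kcal/mol; the value computed at ωB97M-V/def2-TZVP is -10.8 kcal/mol, 0.1 kcal/mol away, inside the margin; taken over unchanged, the value at M06-2X/def2-TZVP would lie 1.3 kcal/mol from the one at ωB97M-V/def2-TZVP.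

How often such an estimate holds was counted on some computed cases of the class; for further cases it may hold less often.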